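Notes to self, displacement at a methylene carbon. Start at the reactant end, with every bond still as drawn. One partner is the hydroperoxide anion `O[O-:7]`; its formal negative charge is on the terminal oxygen O7, and the other oxygen carries the hydrogen. The other partner is `CO[CH2:5][Br:2]`: a methoxy group on the methylene carbon C5, which also holds the bromine Br2. The products are `CO[CH2:5][O:7]O` and `[Br-:2]`. Whole reaction for reference: `O[O-:7].CO[CH2:5][Br:2]>>CO[CH2:5][O:7]O.[Br-:2]`.

Reading the two sides against each other, two bonds change. O7-C5 forms. C5-Br2 breaks. The formal negative charge is on O7 on the left and on Br2 on the right. The methoxy group, the oxygen-oxygen bond and the hydrogens on C5 are drawn the same on both sides, so they get no further attention here.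

Questions to carry along the path. Where in the stretch of bond change does the transition state lie? How long are the two changing bonds there, and what bond orders do they have? Do the two bonds change together or one after the other? How high is the barrier? Where do atoms and energy stand at the product end?

Conventions, so I do not have to look them up again. On bond orders: the bond orders are of Wiberg's kind, in the IAO basis. On energies: energies are given in electronic energy at B3LYP-D3(BJ)/ma-def2-SVP (with p functions on hydrogen) in a conductor-like polarizable continuum model of acetonitrile, unless something else is named, and a barrier is counted from the complex of the two partners; the geometries were optimised in that medium too.

Now walk from the reactant end toward the top of the profile. The things to look at there are the distance between O7 and C5, the distance between C5 and Br2, and the bond order on each. In the computed path, at 27% of the stretch of the path in which the bonds change the electronic energy at B3LYP-D3(BJ)/ma-def2-SVP (with p functions on hydrogen) in a conductor-like polarizable continuum model of acetonitrile is 1.5 kcal/mol above the complex of the two partners, with O7-C5 at 2.56 Å (bond order 0.13), C5-Br2 at 2.32 Å (0.58). This is the saddle point itself: the transition state lies at 27% of the stretch of the path in which the bonds change.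

That point also carries the height of the profile. The climb comes out as a barrier in electronic energy above the complex of the two partners at B3LYP-D3(BJ)/ma-def2-SVP (with p functions on hydrogen) in a conductor-like polarizable continuum model of acetonitrile that comes to 1.5 kcal/mol. A single-point energy on the same geometries gives a barrier in electronic energy above the complex of the two partners at ωB97M-V/def2-TZVP//B3LYP-D3(BJ)/ma-def2-SVP (with p functions on hydrogen) in a conductor-like polarizable continuum model of acetonitrile that comes to 1.7 kcal/mol.

Next, the sequence question. For this I want a marker for each bond separately, placed on the same scale as the saddle point. For the bond to bromine, C5-Br2 reaches half of its change at 39% of the stretch of the path in which the bonds change. For the bond to oxygen, O7-C5 reaches half of its change at 63% of that stretch. As for the verdict on sequence, along the path O7-C5 lags behind C5-Br2.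

Last, the product end. Look at the same two distances and bond orders again, and at the energy relative to the starting complex. Close to the end of the stretch, at 98% of the stretch of the path in which the bonds change the electronic energy at B3LYP-D3(BJ)/ma-def2-SVP (with p functions on hydrogen) in a conductor-like polarizable continuum model of acetonitrile is 32.7 kcal/mol below the complex of the two partners, with O7-C5 at 1.51 Å (bond order 0.85), C5-Br2 at 3.07 Å (0.03).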